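`O=[S:7]1(=O)[CH2:8][CH:6]=[CH:9][C@H:5]1c1ccccc1F>>O=[S:7]=O.Fc1ccccc1/[CH:5]=[CH:9]\[CH:6]=[CH2:8]`

`O=[S:7]1(=O)[CH2:8][CH:6]=[CH:9][C@H:5]1F>>O=[S:7]=O.F/[CH:5]=[CH:9]\[CH:6]=[CH2:8]`

Read from left to right, both reactions drawn here are of one class: each is a cheletropic loss of sulfur dioxide from a 3-sulfolene to a diene.

The single change is the group on C5: a 2-fluorophenyl ring in the 2-fluorophenyl member, a lone fluorine atom in the fluoro member. Everything else in the two reactants is the same. Each is a five-membered ring of S7, C8, C6, C9 and C5. S7 carries two oxygens and is bonded to both C8 and C5. C8 is a methylene carbon, C6 and C9 share the ring double bond, and C5 is a drawn stereocentre with one hydrogen and the varied group. In both reactions C8-S7 and C5-S7 break. Note for later: the drawing has no new bond between atoms that were apart. Along the carbon chain, C6-C9 drops to a single bond, while C8-C6 and C9-C5 each rise to a double bond. The varied group therefore sits directly on a reacting atom, C5, whose bond to S7 is one of the two that break. In the fluoro member, fluorine is bonded to C5 itself. In the 2-fluorophenyl member, a ring carbon is bonded to C5, and the fluorine sits on the ring carbon next to it. The products are sulfur dioxide, which holds S7, and an open-chain diene running from C8 to C5, with the group on C5 at its end.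

The level and the medium stay the same throughout: B3LYP-D3(BJ)/def2-SVP, in the gas phase; for either member a barrier is the height above the reactant at its lowest located minimum; the geometries come from B3LYP-D3(BJ)/def2-SVP for both kinds of energy, the harmonic frequencies from the same level; two barriers that lie 1.0 kcal/mol or less apart count as too close to call; a free energy here means 298.15 K and an ideal gas at 1 atm for every molecule.

In electronic energy one finds a barrier of 18.3 kcal/mol for the 2-fluorophenyl member and of 17.5 kcal/mol for the fluoro member, a gap of 0.8 kcal/mol: too close to call.

The 2-fluorophenyl member's barrier stands at 16.4 kcal/mol and the fluoro member's at 15.3 kcal/mol in free energy; between the two lies a gap of 1.1 kcal/mol, the fluoro member being the lower.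

The change from electronic energy to free energy moves the 2-fluorophenyl member's barrier by -1.9 kcal/mol and the fluoro member's by -2.2 kcal/mol; the fluoro member's barrier less the 2-fluorophenyl member's makes a gap of -0.8 kcal/mol before the change and of -1.1 kcal/mol after, a move of 0.3 kcal/mol.

For the 397 pairs counted in this class, which 293 reactions make up, by size, the median move is 2.5 kcal/mol for a barrier and 0.4 kcal/mol for a gap, and eight gaps of ten move by 1.2 kcal/mol or less; where the gap is called in electronic energy, in 225 pairs, the order holds in free energy in 179, turns in none and is too close to call in 46; this pair is one of those counted.

Should a further pair of this class come up, the gap in electronic energy carries over to free energy as it is, within 1.2 kcal/mol in eight cases of ten; against a gap's 0.4 kcal/mol, a barrier's own median move is 2.5 kcal/mol: twice as much or more; the 1.2 kcal/mol comes from the spread of the gaps' moves and holds nothing of the error of the harmonic treatment.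

This pair's gap moves by 0.3 kcal/mol, within the 1.2 kcal/mol that eight of ten keep; and an order that cannot be called in electronic energy is called in free energy: the lower barrier is the fluoro member's.

How often such an estimate holds was counted on some computed cases of the class; for further cases it may hold less often.

Outside that comparison, on the same geometries, the more reliable ωB97M-V/def2-TZVP gives electronic barriers of 33.5 kcal/mol for the 2-fluorophenyl member and 31.9 kcal/mol for the fluoro member.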